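`COC(=O)c1cccc[c:2]1[O:6][C:5](C)=[S:3]`

One position varies in this series: a ring carbon bonded to C2, and four groups are tried on it, namely methoxycarbonyl, phenoxy, 3-chlorophenyl and propanoyl. The rest of the molecule stays constant throughout, and the labels C2, S3, O6 and C5 mean the same atoms in all four members. C2 belongs to a benzene ring and carries O6, O6 is bonded to C5, and C5 bears a methyl group and a double bond to S3. The methoxycarbonyl member can stand for the whole reaction: `COC(=O)c1cccc[c:2]1[O:6][C:5](C)=[S:3]>>COC(=O)c1cccc[c:2]1[S:3][C:5](C)=[O:6]`. One molecule goes in, and one molecule of the same composition comes out. The benzene ring passes from oxygen to sulfur: the new bond C2-S3 forms and C2-O6 breaks. On the carbon that stays behind, O6-C5 rises to a double bond and C5-S3 drops to a single bond. O6 and S3 exchange roles on C5: the atom that held the ring in the reactant is the carbonyl oxygen of the product, and the atom that was doubly bonded in the reactant holds the ring in the product.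

The varied group stands beside the reacting ring carbon in every member, and no bond to it forms or breaks as drawn. The members differ in the atom that joins the group to the ring and in what lies beyond that atom. In the methoxycarbonyl member `COC(=O)c1ccccc1OC(C)=S` and in the propanoyl member `CCC(=O)c1ccccc1OC(C)=S` the joining atom is a carbonyl carbon; its further substituent is a methoxy group in the first and an ethyl group in the second. In the phenoxy member `CC(=S)Oc1ccccc1Oc1ccccc1` the joining atom is an oxygen that leads on to an unsubstituted benzene ring. In the 3-chlorophenyl member `CC(=S)Oc1ccccc1-c1cccc(Cl)c1` it is a carbon of a second benzene ring, and that ring carries one chlorine atom. Read as drawn, the four groups form two pairs: a carbonyl group on the ring in methoxycarbonyl and propanoyl, a second benzene ring in phenoxy and 3-chlorophenyl.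

Three things are open. How high is the barrier in each member, and do the two pairs stay apart in it? Which quantity changes from member to member along with that barrier? How do the two bonds at C2 stand at the transition state?

The energies come first. Unless something else is named, an energy here is an electronic energy at ωB97M-V/def2-TZVP on geometries from B3LYP-D3(BJ)/def2-SVP in the gas phase and a barrier is counted from the reactant at its lowest located minimum. In rising order of the barrier in electronic energy above the reactant at its lowest located minimum at ωB97M-V/def2-TZVP//B3LYP-D3(BJ)/def2-SVP in the gas phase: the methoxycarbonyl member, 40.5 kcal/mol, and the propanoyl member, 40.7 kcal/mol, about the same; the phenoxy member, 44.1 kcal/mol, and the 3-chlorophenyl member, 44.3 kcal/mol, about the same. The four members span a range of 3.8 kcal/mol between the lowest and the highest value of the barrier in electronic energy above the reactant at its lowest located minimum at ωB97M-V/def2-TZVP//B3LYP-D3(BJ)/def2-SVP in the gas phase in the series.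

Does the reaction energy change along with the barrier? The calculation finds a reaction energy for the methoxycarbonyl member of -10.5 kcal/mol in electronic energy between the reactant and the product, each at its lowest located minimum at ωB97M-V/def2-TZVP//B3LYP-D3(BJ)/def2-SVP in the gas phase. Beside it stands a reaction energy for the propanoyl member of -11.9 kcal/mol in electronic energy between the reactant and the product, each at its lowest located minimum at ωB97M-V/def2-TZVP//B3LYP-D3(BJ)/def2-SVP in the gas phase. Next comes a reaction energy for the phenoxy member of -13.3 kcal/mol in electronic energy between the reactant and the product, each at its lowest located minimum at ωB97M-V/def2-TZVP//B3LYP-D3(BJ)/def2-SVP in the gas phase, and then a reaction energy for the 3-chlorophenyl member of -10.9 kcal/mol in electronic energy between the reactant and the product, each at its lowest located minimum at ωB97M-V/def2-TZVP//B3LYP-D3(BJ)/def2-SVP in the gas phase.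

Attention now turns to the transition state itself. By bond order is meant the Wiberg bond order in the IAO basis, at B3LYP-D3(BJ)/def2-SVP. How far has each of the two bonds changed there? The transition state is central in all four members. Among the carbonyl groups, C2-S3 stands at 57% of its change in bond order at the transition state of the methoxycarbonyl member, and C2-O6 stands at 51% of its change in bond order. Next to that, C2-S3 stands at 59% of its change in bond order at the transition state of the propanoyl member, and C2-O6 stands at 50% of its change in bond order. Turning to the groups with a second benzene ring, C2-S3 stands at 53% of its change in bond order at the transition state of the phenoxy member, and C2-O6 stands at 54% of its change in bond order. In the calculation, C2-O6 and C2-S3 are about equally far along at the transition state of the phenoxy member. The remaining group gives this picture of its bonds: C2-S3 stands at 53% of its change in bond order at the transition state of the 3-chlorophenyl member, and C2-O6 stands at 55% of its change in bond order. For this group as well, C2-O6 and C2-S3 are about equally far along at the transition state of the 3-chlorophenyl member.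

How long is the forming bond in each member at the transition state? In rising order of the length of C2-S3 at the transition state: the propanoyl member, 2.20 Å, and the methoxycarbonyl member, 2.22 Å, about the same; the phenoxy member, 2.28 Å, and the 3-chlorophenyl member, 2.30 Å, about the same. Does the barrier go along with the C2-S3 distance?

Among the four members, in every pair that differs in both, the lower barrier in electronic energy above the reactant at its lowest located minimum at ωB97M-V/def2-TZVP//B3LYP-D3(BJ)/def2-SVP in the gas phase goes with the shorter C2-S3 distance at the transition state.

The breaking bond is next. In rising order of the length of C2-O6 at the transition state: the propanoyl member, 1.80 Å, and the methoxycarbonyl member, 1.82 Å, about the same; the phenoxy member, 1.86 Å, and the 3-chlorophenyl member, 1.88 Å, about the same. Does the barrier go along with the C2-O6 distance?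

Among the four members, in every pair that differs in both, the lower barrier in electronic energy above the reactant at its lowest located minimum at ωB97M-V/def2-TZVP//B3LYP-D3(BJ)/def2-SVP in the gas phase goes with the shorter C2-O6 distance at the transition state.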